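`C[C:4](c1ccc(OCc2cccc(Cl)c2)cc1F)=[O:7].[MnH:3]<-1<-2(<-[C-]#[O+])(<-[NH:1](CC[P]1(C)C)CC[P:6]2(C)C)<-[C-]#[O+]`

I begin with the organic partner, a ketone. Its carbonyl carbon C4 is bound to O7, to a methyl group and to an aryl ring. That ring bears a fluorine next to the carbon bound to C4, and para to that carbon an ether oxygen that leads to a chlorobenzyl group. In the drawing the ketone stands apart from the metal, a separate molecule beside a manganese complex.

`C[C:4](c1ccc(OCc2cccc(Cl)c2)cc1F)=[O:7].[MnH:3]<-1<-2(<-[C-]#[O+])(<-[NH:1](CC[P]1(C)C)CC[P:6]2(C)C)<-[C-]#[O+]>>C[C@H:4](c1ccc(OCc2cccc(Cl)c2)cc1F)[O-:7].[Mn+:3]<-1<-2(<-[C-]#[O+])(<-[C-]#[O+])<-[P](C)(CC[NH:1]2CC[P:6]1(C)C)C`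

What happens here is the shift of a hydride from a pincer complex of manganese to a carbonyl group, as far as the ion pair. Now I look at the metal. What sits on it? At the start Mn3 bears two carbon monoxide ligands and an amine pincer with two dimethylphosphino arms. H3 sits on Mn3 as well, and N1 carries H1. The neural network potential OrbMol v2 produced both energies and geometries. Which atoms take part? As drawn, C4-H3 forms, and Mn3-H3 breaks.

The drawing leaves me with questions. Do the partners meet before the hydride moves? Does H3 let go of the metal entirely? What becomes of H1 and O7 once O7 bears the charge? Which spin state applies? How far has H3 travelled at the saddle point? What does the step cost?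

I take the start first. The two molecules make up a single complex at the start. The complex was taken as a singlet at all three points.

Now I walk on, with H3 on its way from Mn3 to C4. At the saddle point C4-H3 is 1.66 Å, and Mn3-H3 is 1.73 Å in the transition structure. The angle Mn3-H3-C4 measures 152° at the saddle point. The carbonyl comes next. O7-C4 is 1.25 Å at the saddle. Then I turn to O7 and H1. O7···H1 comes to 1.76 Å in the transition structure, and N1-H1 comes to 1.03 Å at the transition state. The pincer holds the metal through its nitrogen and its phosphorus atoms. Mn3-N1 measures 2.14 Å in the transition state, and at the transition state Mn3-P6 stands at 2.26 Å.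

In the final drawing C4 holds the former H3, O7, its methyl group and its aryl ring, and C4 has one fixed configuration. O7 carries the negative charge and Mn3 the positive one. It is not drawn, but at the end H3 is still held by Mn3 as well. At the end H1 is still on N1 and holds O7, and the two ions lie together as a pair. Bond lengths at the start and the end are left out, as too few were checked.

Last, the energies. OrbMol v2 was fitted to ωB97M-V/def2-TZVPD, and a small network taught at that level on similar steps corrected the electronic energies. Zero-point energy is left out of the electronic energies, while a hydrogen moves in this step. Gas-phase electronic energy is meant, measured from the starting minimum. The step demands a climb of 8.3 kcal/mol to the saddle point. A single conformer and arrangement of the partners was followed, and a lower one may exist. The second minimum sits 2.0 kcal/mol above the first, and I read an activation barrier of 6.3 kcal/mol for the way back.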